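Student: What happens to the bonds in this step, and how large is its barrier?

Tutor: Take the reaction as drawn: `C[CH:1]=[CH2:4].O[CH:5]1O[CH:9]1[OH:8]>>C[CH2:1][CH2:4][CH:5](O)O[CH:9]=[O:8]`. In this step, as in every member of its class, a carbon-carbon bond forms, a carbon-hydrogen bond forms, a carbon-carbon bond breaks, a hydrogen-oxygen bond breaks, a carbon-oxygen single bond becomes a double bond and a carbon-carbon double bond becomes a single bond; the members are steps that start from two molecules, all from a public data set and recomputed here. Membership goes by the changing bonds and by which of them share an atom, not by what else the molecules bear; the largest member has 10 non-hydrogen atoms.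

Start with the groups at the reacting atoms. One molecule, `[CH2:4]=[CH:1]C`, is propene: C1 bears a methyl group and one hydrogen, and C4 is the methylene end of the double bond. The other, `O[CH:5]1O[CH:9]1[OH:8]`, is a three-membered ring of C5, C9 and one oxygen atom. C5 bears a hydroxyl group and one hydrogen. C9 bears one hydrogen and the hydroxyl group made up of O8 and H8.

Now the changes between these atoms. H8 passes from O8 to C1: O8-H8 breaks and H8-C1 forms. C5 joins the methylene end: C5-C4 forms, and C5-C9 breaks, which opens the three-membered ring. C1-C4 drops to a single bond, and C9-O8 rises to a double bond. At the saddle point the reacting atoms form a ring of six atoms: O8, H8, C1, C4, C5 and C9. In the product, `C[CH2:1][CH2:4][CH:5](O)O[CH:9]=[O:8]`, C1 is a methylene group carrying the former H8, C4 is a methylene group joined to C5, and C5 ends a chain of four carbons; C9 and O8 form a formyl group on the former ring oxygen.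

One level throughout, B3LYP-D3(BJ)/def2-SVP, gas phase, geometries and harmonic frequencies included; in this class two molecules meet at the saddle point; each barrier is taken from the separated molecules. A barrier with zero-point energy is the electronic barrier plus the change in the energy that vibrations retain at absolute zero. This step's barrier: 38.9 kcal/mol in electronic energy, 37.4 kcal/mol with zero-point energy; the correction is -1.5 kcal/mol. In the 67 steps counted for this class the median correction is -2.2 kcal/mol, four in five from -3.3 kcal/mol to -1.3 kcal/mol; this step's correction lies inside that range. For a further step of the class: its electronic barrier less 2.2 kcal/mol, margin 1.1 kcal/mol: enough in at least four of five counted steps. Here: 38.9 kcal/mol less 2.2 kcal/mol leaves 36.7 kcal/mol, against 37.4 kcal/mol computed: 0.7 kcal/mol apart, inside the margin. With the geometries unchanged, a better level, ωB97M-V/def2-TZVP, gives this step an electronic barrier of 48.3 kcal/mol.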